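`C[CH:9]1[CH2:8][C:1](=O)[CH2:7]1`

The ring of atoms in which the bonds change is made of C1, C8, C9 and C7, the four carbons of the ring drawn in `C[CH:9]1[CH2:8][C:1](=O)[CH2:7]1`. C1 carries the carbonyl oxygen, C9 carries the methyl group, and the methylene carbons C8 and C7 link the two on either side. The step is `C[CH:9]1[CH2:8][C:1](=O)[CH2:7]1>>C[CH:9]=[CH2:7].O=[C:1]=[CH2:8]`. Two ring bonds are cut: C9-C8 breaks and C1-C7 breaks. The two ring bonds that remain each end up in a separate fragment. C9-C7 rises to a double bond in `C=CC`, and C8-C1 rises to a double bond in `[CH2:8]=[C:1]=O`, where C1 keeps its oxygen. At the saddle point the reacting atoms form a ring of four atoms.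

The saddle point and the minima on both sides of it were optimised at B3LYP-D3(BJ)/def2-SVP in the gas phase; each of the other levels discussed below enters as a single point on these geometries. Two questions are open for this case. What does each change of level do to the barrier? And how high is the barrier at each level?

For the convention, energies are given in electronic energy at B3LYP-D3(BJ)/def2-SVP in the gas phase, unless something else is named, and a barrier is counted from the minimum at the reactant end of the path.

The shifts are taken in order of the level names, beginning with the level that keeps the basis set of the geometry. In the calculation, going from B3LYP-D3(BJ)/def2-SVP to B3LYP/def2-SVP//B3LYP-D3(BJ)/def2-SVP, in electronic energy in the gas phase, moves the barrier, counted from the minimum at the reactant end of the path, by 0.7 kcal/mol, which counts as about the same. The next level carries a different name in both of its parts. Here, going from B3LYP-D3(BJ)/def2-SVP to M06-2X/def2-TZVP//B3LYP-D3(BJ)/def2-SVP, in electronic energy in the gas phase, raises the barrier, counted from the minimum at the reactant end of the path, by 2.7 kcal/mol. For the third of the single-point levels, going from B3LYP-D3(BJ)/def2-SVP to ωB97M-V/def2-TZVP//B3LYP-D3(BJ)/def2-SVP, in electronic energy in the gas phase, raises the barrier, counted from the minimum at the reactant end of the path, by 4.8 kcal/mol.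

What these comparisons cover is this one saddle point and these levels; nothing beyond that is claimed. The barriers themselves come next, in the same order. As computed, the barrier in electronic energy above the minimum at the reactant end of the path in the gas phase, always with the saddle point and the minima on both sides as optimised at B3LYP-D3(BJ)/def2-SVP, comes to 46.5 kcal/mol at B3LYP-D3(BJ)/def2-SVP, 47.2 kcal/mol at B3LYP/def2-SVP, 49.2 kcal/mol at M06-2X/def2-TZVP and 51.4 kcal/mol at ωB97M-V/def2-TZVP.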